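What can be read off the drawing before any number is asked for? The reactant is `C[C@@H](C=O)C(C)(N)N`, with labels `C[C:8](N)([NH2:1])[C@@H:3](C)[CH:5]=O`. C8 bears a methyl group and two amino groups, one of them N1. Next to it stands C3, which carries a methyl group, a hydrogen and the aldehyde carbon C5. The products are the enamine `C/[CH:3]=[C:8](\C)N` and formamide `[NH2:1][CH:5]=O`. So the amino nitrogen has to change its partner: N1-C5 forms, C8-N1 breaks and C3-C5 breaks. In the drawn product C8-C3 rises to a double bond. The reacting atoms N1, C8, C3 and C5 form a ring of four atoms at the transition state.

What would one expect from this alone? The forecaster reasoned that N1 with its lone pair would turn to the aldehyde carbon and begin the new bond. It reasoned that a nitrogen bound in part to C5 would be ammonium-like, so that its bond to C8 should weaken. The second amino group on C8 was expected to support the carbon that N1 leaves. The forecaster thought that C3-C5 would give way only afterwards, its electron pair going toward C8. From this it expected a path over a single transition state in two stages, with attack and departure of nitrogen in one and carbon-carbon cleavage in the other. The forecaster argued that a ring of four atoms and charge separation without a solvent should make the climb costly. The transition state should, in the forecaster's view, sit in the middle of the path.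

Each of these points needs a number, and the numbers need their conventions. On energies: energies are given in electronic energy at B3LYP-D3(BJ)/def2-SVP in the gas phase, unless something else is named, and a barrier is counted from the minimum at the reactant end of the path. On the electronic quantities: charges are IAO charges and bond orders are Wiberg bond orders in the IAO basis.

Where do the atoms stand at the start of the stretch? The thing to look at is the distance from nitrogen to the aldehyde carbon: at 1% of the stretch of the path in which the bonds change the electronic energy at B3LYP-D3(BJ)/def2-SVP in the gas phase is 8.0 kcal/mol above the minimum at the reactant end of the path, with N1-C5 at 2.28 Å (bond order 0.12), C3-C5 at 1.54 Å (0.94), C8-N1 at 1.50 Å (0.94).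

The next thing to know is what the three bonds look like near the top, and here the bond from C8 to nitrogen deserves the closest look. In the calculation, at 50% of that stretch the energy is 38.9 kcal/mol, with N1-C5 at 1.57 Å (bond order 0.80), C3-C5 at 1.62 Å (0.82), C8-N1 at 2.14 Å (0.30).

How does that place relate to the saddle point itself? The transition state comes at 51% of the stretch of the path in which the bonds change. On its position, the blind forecast that the transition state would be central holds: judged by how far the bond changes have come, the transition state is central.

Now the sequence, which can be asked bond by bond. For the new bond, N1-C5 reaches half of its change at 35% of the stretch of the path in which the bonds change. For the bond that releases nitrogen, C8-N1 reaches half of its change at 42% of that stretch. For the carbon-carbon bond, C3-C5 reaches half of its change at 75% of that stretch. The blind forecast that C8-N1 would change before C3-C5 along the path holds: along the path C3-C5 lags behind C8-N1.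

Does such a sequence amount to separate stages? As to the shape of the path, the forecast that the path would run in two stages does not hold: along the path the bonds change in one stage.

How high is the top? The path has a 39.0 kcal/mol barrier in electronic energy above the minimum at the reactant end of the path at B3LYP-D3(BJ)/def2-SVP in the gas phase. A second level on the same geometry yields a 42.6 kcal/mol barrier in electronic energy above the minimum at the reactant end of the path at ωB97M-V/def2-TZVP//B3LYP-D3(BJ)/def2-SVP in the gas phase. Regarding the height, the blind forecast of 38.0 kcal/mol for the barrier in electronic energy above the minimum at the reactant end of the path at B3LYP-D3(BJ)/def2-SVP in the gas phase came out 1.0 kcal/mol too low, which counts as a hit.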